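Notes to self on this fragmentation. Reading `O=C[C@@H:9]([C:2](=[O:7])[NH2:1])[CH3:3]` as drawn: C9 is the stereocentre and carries four things, namely a hydrogen, the formyl group, the methyl carbon C3 and the amide carbon C2. C2 is double-bonded to O7 and single-bonded to N1, and N1 holds two hydrogens, one of them H1. The formyl group sits on C9 and appears unchanged in the product.

The products are methane, `[CH4:3]`, and the three-membered ring `[H]/[N:1]=[C:2]1\[O:7][C@@H:9]1C=O`. Reading across the arrow: C3-C9 breaks and N1-H1 breaks. C3-H1 forms, which turns the methyl group into methane. C9-O7 forms, so a ring of C9, C2 and O7 closes in the product. In the drawings C2-O7 drops to a single bond, and C2-N1 rises to a double bond, leaving N1 with one hydrogen. At the saddle point the reacting atoms N1, H1, C3, C9, O7 and C2 form a ring of six atoms.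

The saddle point and the minima on both sides of it were optimised at B3LYP-D3(BJ)/def2-SVP in the gas phase. The other levels are single points on those geometries. Convention for what comes next: unless something else is named, an energy here is an electronic energy at B3LYP-D3(BJ)/def2-SVP in the gas phase, and a barrier is counted from the minimum at the reactant end of the path.

Questions to keep open while reading the numbers. How much does the barrier move when the level changes while the structures stay as they are? Which way does each change go? How high is the barrier at each level?

Shifts come ahead of the absolute values. Leaving out the D3(BJ) term: set against B3LYP-D3(BJ)/def2-SVP, B3LYP/def2-SVP//B3LYP-D3(BJ)/def2-SVP moves the barrier, counted from the minimum at the reactant end of the path, by 0.2 kcal/mol, which counts as about the same, both in electronic energy in the gas phase. Going over to the other level: set against B3LYP-D3(BJ)/def2-SVP, M06-2X/def2-TZVP//B3LYP-D3(BJ)/def2-SVP raises the barrier, counted from the minimum at the reactant end of the path, by 5.7 kcal/mol, both in electronic energy in the gas phase.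

Now the barriers themselves, levels in that same order. The calculation gives that the barrier in electronic energy above the minimum at the reactant end of the path in the gas phase, always with the saddle point and the minima on both sides as optimised at B3LYP-D3(BJ)/def2-SVP, comes to 102.3 kcal/mol at B3LYP-D3(BJ)/def2-SVP, 102.5 kcal/mol at B3LYP/def2-SVP and 108.0 kcal/mol at M06-2X/def2-TZVP.

Reaction energies get their own paragraph. At the geometry's own level the calculation gives a reaction energy of 61.2 kcal/mol in electronic energy between the minima at the two ends of the path at B3LYP-D3(BJ)/def2-SVP in the gas phase. The next single point gives a reaction energy of 58.9 kcal/mol in electronic energy between the minima at the two ends of the path at B3LYP/def2-SVP//B3LYP-D3(BJ)/def2-SVP in the gas phase. The remaining single point gives a reaction energy of 59.2 kcal/mol in electronic energy between the minima at the two ends of the path at M06-2X/def2-TZVP//B3LYP-D3(BJ)/def2-SVP in the gas phase.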